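Notes to self, groups on the reacting atoms, straight off the drawing `C1CC1[N+:8](=[CH2:9])[O-:1].FC(F)[C:3](C(F)(F)F)=[O:2]>>FC(F)[C@:3]1(C(F)(F)F)[O:1][N:8](C2CC2)[CH2:9][O:2]1`: N8 of the nitrone bears a cyclopropyl group, and C3 of the carbonyl compound bears a difluoromethyl group and a trifluoromethyl group. Left side, two molecules: the nitrone `C=[N+]([O-])C1CC1` and the carbonyl compound `O=C(C(F)F)C(F)(F)F`. Right side, one molecule: `FC(F)[C@@]1(C(F)(F)F)OCN(C2CC2)O1`. As drawn, from left to right, this step is a 1,3-dipolar cycloaddition of a nitrone to a carbonyl group.

Start with the nitrone. C9 is a methylene end, joined to N8 by a double bond. O1 is the oxygen on N8 and carries the formal minus charge, while N8 carries the formal plus charge. On the other molecule, C3 is the carbonyl carbon and O2 the carbonyl oxygen, joined by a double bond.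

Now the new bonds. Two bonds form: C9-O2 links the methylene end to the carbonyl oxygen, and O1-C3 links the nitrone oxygen to the carbonyl carbon. No bond is drawn as lost outright, but two double bonds are gone. C9-N8 drops to a single bond, and O2-C3 drops to a single bond. The product molecule holds a five-membered ring with two oxygens and one nitrogen in it. Both formal charges are gone on the right side, with N8 neutral and O1 neutral. C3 was a flat carbonyl carbon on the left and is drawn as a stereocentre on the right, with O1 and O2 both on it.

Throughout this class two molecules become one; for both reaction energies the reactant side's energy is taken off the product side's: a difference between the separate, relaxed molecules of the two sides; the level is B3LYP-D3(BJ)/def2-SVP in the gas phase, for geometries and harmonic frequencies too. A correction of +3.7 kcal/mol leads from this step's reaction energy of -28.8 kcal/mol in electronic energy to -25.1 kcal/mol with zero-point energy. Zero-point energy is what vibrations hold even at absolute zero; where two molecules join, part of their translation and rotation turns into new vibrations, which add to the product side's zero-point energy. Over 22,029 computed steps of every class in which two molecules become one (up to 28 non-hydrogen atoms), +4.5 kcal/mol is the median correction, and from +3.4 kcal/mol to +5.6 kcal/mol lie four in five; without a class to go by, the estimate is the electronic reaction energy plus 4.5 kcal/mol, give or take 1.1 kcal/mol. That margin comes from the classes counted, most of them cycloadditions, and holds less often outside them. The 36 steps counted for this class have their median correction at +3.9 kcal/mol, and four in five of the corrections lie between +3.4 kcal/mol and +4.5 kcal/mol; this step's own correction lies inside that range. For a further step of the class: add 3.9 kcal/mol to its electronic reaction energy to obtain the one with zero-point energy; margin 0.6 kcal/mol, that range's farthest reach from its median; a margin here is on the correction alone, not on the reaction energy's own accuracy. On this step the coarser rule gives -24.3 kcal/mol against -25.1 kcal/mol computed: 0.8 kcal/mol apart, inside the coarser rule's margin of 1.1 kcal/mol. The class's rule on this step: -28.8 kcal/mol plus 3.9 kcal/mol gives -24.9 kcal/mol, 0.2 kcal/mol from the computed -25.1 kcal/mol, inside the class's margin of 0.6 kcal/mol; here the class's rule comes nearer.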